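Shown `C[C:2](C)([CH2:1]O)[CH:3](O)[CH:9]=O>>C[C:2](C)=[CH:3]O.O=[CH:9][CH2:1]O`, the forecaster thought of a rearrangement through four centres. As drawn, C1 is the hydroxymethyl carbon on the quaternary carbon C2, which also bears two methyl groups. C3 carries a hydroxyl group, and C9 is the aldehyde carbon attached to C3. Across the arrow, C1-C9 forms, C2-C1 breaks, C3-C9 breaks, and C2-C3 rises to a double bond. The products are `C[C:2](C)=[CH:3]O`, where the hydroxyl group of C3 now stands on the double bond, and `O=[CH:9][CH2:1]O`, where C9 keeps its aldehyde oxygen and holds C1 with its hydroxyl group.

The forecaster pictured C1, C2, C3 and C9 as a ring of four atoms at the transition state. The forecaster reasoned that a cyclic reorganisation of four electrons through such an array would be electronically disfavoured. It thought that the aldehyde carbonyl would make C9 somewhat electrophilic. It also thought that the hydroxyl group on C3 could push electron density into the forming double bond. The forecaster judged that neither effect would make the step easy. Two carbon-carbon bonds would have to break while only one new one and one pi bond formed, and that should exact its price in the barrier. The forecaster reasoned that two bonds breaking and one forming in a single cyclic array would give a balanced transition state. It pictured C1-C9 as partly formed and C2-C1 as stretched. The position between reactant and products was expected to be central.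

The discussion now turns to the calculation, taking the geometry ahead of the energy. The two bonds that break start from C2-C1 measuring 1.55 Å at the reactant end of the path and C3-C9 measuring 1.52 Å. The transition state shows C1-C9 measuring 1.96 Å at the transition state. The forecast of 2.15 Å for C1-C9 came out 0.19 Å too long. For the bond that C1 gives up, the optimised structure has C2-C1 measuring 2.46 Å. The forecast of 2.05 Å for C2-C1 came out 0.41 Å too short. The bond between C3 and C9 appears with C3-C9 measuring 1.61 Å, and the new bond ends with C1-C9 measuring 1.50 Å at the product end of the path.

Turning from distances to bonding, bond orders are Wiberg bond orders in the IAO basis and charges are IAO charges, at B3LYP-D3(BJ)/def2-SVP. The two bonds at C1 show a C1-C9 bond order of 0.55 at the transition state and a C2-C1 bond order of 0.19. The ring is completed by a C3-C9 bond order of 0.79 and a C2-C3 bond order of 1.05. Bond by bond, C1-C9 stands at 55% of its change in bond order, C2-C1 stands at 80% of its change in bond order, and C3-C9 stands at 20% of its change in bond order. Across the ring, the three forming and breaking bonds have made 52% of their change in bond order on average, and the calculation assigns a synchronicity of 0.69 at the transition state. The blind forecast that the transition state would be central holds: the transition state is central. For the ring's two breaking bonds, C2-C1 is further along than C3-C9 at the transition state, and along the path C2-C1 changes before C3-C9. The path has a single stage.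

The energy remains to be stated. The level is M06-2X/def2-TZVP//B3LYP-D3(BJ)/def2-SVP in the gas phase and the energies are given in electronic energy, unless something else is named; a barrier is counted from the minimum at the reactant end of the path. Between reactant and products the calculation places a reaction energy in electronic energy between the minima at the two ends of the path at M06-2X/def2-TZVP//B3LYP-D3(BJ)/def2-SVP in the gas phase that comes to 15.9 kcal/mol. The climb to the transition state is a barrier in electronic energy above the minimum at the reactant end of the path at M06-2X/def2-TZVP//B3LYP-D3(BJ)/def2-SVP in the gas phase that comes to 74.2 kcal/mol. The blind forecast of 58.0 kcal/mol for the barrier in electronic energy above the minimum at the reactant end of the path at M06-2X/def2-TZVP//B3LYP-D3(BJ)/def2-SVP in the gas phase came out 16.2 kcal/mol too low.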